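`[CH:3]#[N+:5][CH2-:9].CCC(=O)/[CH:8]=[CH:7]\C`

Two bonds have to be made, C3-C7 and C9-C8, and none has to be broken outright in `[CH:3]#[N+:5][CH2-:9].CCC(=O)/[CH:8]=[CH:7]\C>>CCC(=O)[C@@H:8]1[CH2:9][N:5]=[CH:3][C@@H:7]1C`. C7-C8 drops to a single bond, and C3-N5 drops from a triple to a double bond. The step drawn here, read from left to right, is a 1,3-dipolar cycloaddition of a nitrile ylide to an alkene.

Check each side of the drawing before trusting any of that. In `[CH:3]#[N+:5][CH2-:9]`, C3 carries one hydrogen and is joined to N5, N5 is joined to C9, and the drawing puts a formal positive charge on N5 and a formal negative charge on C9. C9 is a methylene end. In `CCC(=O)/[CH:8]=[CH:7]\C`, C7 carries a methyl group and C8 carries the carbonyl group, whose carbon also holds an ethyl group. C7 and C8 are the two alkene carbons, and each receives one new bond: C7 to C3, C8 to C9. The drawn product `CCC(=O)[C@@H:8]1[CH2:9][N:5]=[CH:3][C@@H:7]1C` holds a five-membered ring with one nitrogen in it. Going round that ring from C3, one meets C7, C8, C9 and N5. C3 still carries its one hydrogen in the drawn product, and C9 carries two. N5 and C9 are drawn there with no formal charge. The ethyl group and the carbonyl group stay as drawn on both sides, and the methyl group stays on C7.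

Before any number is believed, its terms need stating. What follows is electronic energy at B3LYP-D3(BJ)/def2-SVP in the gas phase, with each barrier counted from the complex of the two partners, wherever nothing else is named. Also, the charges are IAO charges and the bond orders are of Wiberg's kind, in the IAO basis.

Two pairs of atoms have to be watched along the path, C3 with C7 and C9 with C8. Where does the transition state lie? The transition state comes at 28% of the stretch of the path in which the bonds change. Look at C3-C7 and C9-C8 at that place: once 28% of the stretch of the path in which the bonds change lies behind, the electronic energy at B3LYP-D3(BJ)/def2-SVP in the gas phase has come to 5.2 kcal/mol above the complex of the two partners; C3-C7 measures 2.27 Å (bond order 0.29), C9-C8 measures 2.73 Å (0.15). How high does that saddle point stand? The calculation has a 5.2 kcal/mol barrier above the complex of the two partners, in electronic energy at B3LYP-D3(BJ)/def2-SVP in the gas phase, beside a 6.7 kcal/mol barrier above the complex of the two partners, in electronic energy at ωB97M-V/def2-TZVP//B3LYP-D3(BJ)/def2-SVP in the gas phase. How far have the two forming bonds come at that saddle point? Early or late is judged here by the bond orders: on average the two forming bonds have come 22% of their way at the transition state (early under 40%, late over 60%), which makes it early; the place on the way, in per cent of the stretch, is a second measure. Along the path the bonds change in one stage.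

The atoms to ask about next are again C3, C7, C9 and C8. What do C3-C7 and C9-C8 measure toward the close of the stretch? Once 98% of the stretch of the path in which the bonds change lies behind, the electronic energy at B3LYP-D3(BJ)/def2-SVP in the gas phase has come to 49.2 kcal/mol below the complex of the two partners; C3-C7 measures 1.53 Å (bond order 0.98), C9-C8 measures 1.79 Å (0.85). The path goes on beyond the point at 98% of that stretch: the energy there is still 10.6 kcal/mol above the minimum at the product end of the path. The step carries a reaction energy of -59.8 kcal/mol between the minima at the two ends of the path, in electronic energy at B3LYP-D3(BJ)/def2-SVP in the gas phase. This step's reaction energy is better taken from ωB97M-V/def2-TZVP, which on the same geometries gives -68.6 kcal/mol.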